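What could the forecaster see, and what not? It had the drawn structures and the bonds that change. It had no energy, no length and no charge from the calculation. The step as drawn is `CO[c:2]1[cH:8][cH:3]o[cH:1]1.c1coc(C[CH:6]=[O:4])n1>>CO[C:2]1=[CH:8][C@H:3]2O[C@@H:1]1[C@H:6](Cc1ncco1)[O:4]2`.

As drawn, from left to right, this step is a hetero-Diels-Alder reaction of a diene with a heterodienophile.

Partner A is `CO[c:2]1[cH:8][cH:3]o[cH:1]1`, which bears C1, C2, C3 and C8, and partner B is `[O:4]=[CH:6]Cc1ncco1`, which bears O4 and C6.

What does the drawing fix by itself? In partner A, a five-membered ring holds one oxygen between C1 and C3, and a methoxy group stands on C2. In partner B, C6 is the aldehyde carbon, doubly bonded to O4, and a methylene group links C6 to a second five-membered ring. Two bonds form, C1-C6 and C3-O4. In the product C2-C8 has become a double bond, and C6-O4 has dropped to a single bond.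

Everything beyond that had to be reasoned. The forecaster reasoned that the methoxy group would make C1 the most nucleophilic carbon of the ring. It reasoned that C6 would be the electrophilic end of the aldehyde. The natural pairing would then be C1 with C6. The forecaster expected C1-C6 to be the shorter forming bond at the saddle point, and it expected C3-O4 to stay the longer one. The barrier should have to pay for the stabilisation that the ring gives up. The forecaster judged a plain aldehyde to be a poor reactant, and it reasoned that joining two separate molecules would cost entropy as well. These costs were thought to outweigh the help of the methoxy group. The forecaster pictured a ring that had lost much of its character at the saddle point and a carbonyl carbon that had pyramidalised. It concluded that the transition state would be central.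

Does such a saddle point exist? The calculation locates a structure with a single imaginary frequency of 415i cm-1, and the path runs in one stage.

How long are the forming bonds there? The optimised structure has C1-C6 measuring 1.80 Å at the transition state. The forecast of 2.05 Å for C1-C6 proved 0.25 Å too long. On the oxygen side stands C3-O4 measuring 2.08 Å. The forecast of 2.35 Å for C3-O4 proved 0.27 Å too long. The finished bonds give a scale, with C1-C6 measuring 1.57 Å at the product end of the path and C3-O4 measuring 1.46 Å.

Lengths leave open how much bonding has actually developed, and for that another measure is needed. By bond order is meant the Wiberg bond order in the IAO basis, by charge the IAO charge, at B3LYP-D3(BJ)/def2-SVP. The saddle point carries a bond order of 0.65 for C1-C6 at the transition state and a bond order of 0.34 for C3-O4. Around the ring stand a bond order of 1.48 for C2-C8, a bond order of 1.11 for C1-C2 and a bond order of 1.30 for C8-C3. The aldehyde bond shows a bond order of 1.32 for C6-O4. C1-C6 has made 69% of its change in bond order, and C3-O4 has made 37% of its change in bond order. The two forming bonds have made 53% of their change in bond order on average. The blind forecast that the transition state would be central holds: the saddle point is central.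

What about the sequence of the two bonds? Along the path C1-C6 changes before C3-O4. In the motion across the saddle point, C1-C6 makes up 49% of the stretching of the two forming bonds in the imaginary mode, and C3-O4 makes up 51% of the stretching of the two forming bonds in the imaginary mode.

Does charge pass between the molecules on the way up? Partner A has given up 0.35 e of charge at the transition state, and partner B has taken up 0.35 e of charge at the transition state. Which frontier orbitals stand closest across the pair? The gap from the HOMO of partner B to the LUMO of partner A at B3LYP-D3(BJ)/def2-SVP, 7.3 eV, is larger than the gap from the HOMO of partner A to the LUMO of partner B at B3LYP-D3(BJ)/def2-SVP, 4.9 eV. The levels of that pairing are the HOMO of partner A at -5.9 eV at B3LYP-D3(BJ)/def2-SVP and the LUMO of partner B at -1.1 eV at B3LYP-D3(BJ)/def2-SVP.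

That leaves the energy, and a number means nothing until its terms are fixed. The setting, unless another is named: free energy (harmonic, 1 atm), ωB97M-V/def2-TZVP//B3LYP-D3(BJ)/def2-SVP, the gas phase, with a barrier measured from the separated molecules. Where does the path end? Between its two sides the calculation places a reaction energy of 10.3 kcal/mol in free energy (harmonic, 1 atm) between the separate, relaxed molecules of the two sides at ωB97M-V/def2-TZVP//B3LYP-D3(BJ)/def2-SVP in the gas phase. What is spent on deforming the two molecules, and what comes back from their contact? The 27.8 kcal/mol of electronic energy to distort partner A, the 23.5 kcal/mol of electronic energy to distort partner B and the electronic interaction energy of -37.6 kcal/mol between them add up to the barrier of 13.7 kcal/mol in electronic energy above the separated molecules at B3LYP-D3(BJ)/def2-SVP in the gas phase. The climb that counts here is the one in free energy, and for it the step has a barrier that comes to 31.6 kcal/mol in free energy (harmonic, 1 atm) above the separated molecules at ωB97M-V/def2-TZVP//B3LYP-D3(BJ)/def2-SVP in the gas phase. The blind forecast of 32.0 kcal/mol for the barrier in free energy (harmonic, 1 atm) above the separated molecules at ωB97M-V/def2-TZVP//B3LYP-D3(BJ)/def2-SVP in the gas phase proved 0.4 kcal/mol too high, which counts as a hit.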